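Which bonds have to be made, and which have to change, on the way across `[CH2:8]=[O+:6][O-:2].O=C1CCC[CH:3]=[C:5]1Cl>>O=C1CCC[C@@H:3]2[CH2:8][O:6][O:2][C@:5]12Cl`? Read the labels on both sides: C8-C3 forms and O2-C5 forms, and those are the two new bonds. No bond breaks outright, but C8-O6 drops to a single bond, and C3-C5 drops to a single bond. As drawn, from left to right, this step is a 1,3-dipolar cycloaddition of a carbonyl oxide to an alkene.

Now take the molecules one at a time. The first partner, `[CH2:8]=[O+:6][O-:2]`, is a chain of three heavy atoms: C8, O6, O2. What does C8 carry? Two hydrogens, plus its double bond to O6. O6 bears the formal positive charge and O2 the formal negative charge, and O2 is the terminal atom, bonded to O6 alone.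

The second partner, `O=C1CCC[CH:3]=[C:5]1Cl`, is a ketone in a six-membered ring, with a ring double bond between C3 and C5. What sits on those two atoms? C5 bears a chlorine, and its other ring neighbour is the ketone carbon, so the chlorine and the carbonyl group both stand at this end of the alkene. C3 bears one hydrogen and is joined to a ring methylene group.

Where do the new bonds land? C8 attaches to C3, the end that bears the hydrogen, and O2 attaches to C5, the end that bears the chlorine.

Now follow the new ring round in the product, `O=C1CCC[C@@H:3]2[CH2:8][O:6][O:2][C@:5]12Cl`: C3, C8, O6, O2, C5 and back to C3. The product therefore holds a five-membered ring fused to the original six-membered ring, and the two rings share the carbons of the former alkene. The formal charges are gone. C8 is now a methylene group between C3 and O6, while O6 and O2 remain bonded to each other as a peroxide link. C5 has four single bonds, to the chlorine, O2, C3 and the ketone carbon, and C3 keeps its hydrogen. Both C3 and C5 are drawn as stereocentres.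

And the shape of the transition state? On this path it is exo. From that saddle point the path was followed down to both ends.

How far a bond has come means the share that it has made of its change in Wiberg bond order between the path's two ends; energies are electronic, at B3LYP-D3(BJ)/def2-SVP, in the gas phase, counted from the complex of the two partners. This step's barrier is 2.7 kcal/mol and its reaction energy -53.3 kcal/mol. At the saddle point C8-C3 measures 2.30 Å (bond order 0.28) and O2-C5 measures 2.47 Å (bond order 0.15). 20%: so far, on the mean, the two forming bonds have come at the saddle point; over 66 steps of the class, computed alike, the median is 21%, and the middle eight tenths run from 17% to 27%: this step lies inside that span. Halved at the median of their reaction energies, -52.5 kcal/mol, these steps show a median of 20% at the saddle points of the more downhill half and of 25% in the other half: in this class the bonds have come less far at the saddle points of the more downhill steps; this step is of the more downhill half. From class to class: of the 154 classes computed alike, the third whose median reaction energies are the most downhill (-108.0 kcal/mol to -35.0 kcal/mol) has its classes' saddle points at a median of 26%, the middle third 39%, the third at the uphill end (-10.0 kcal/mol to +38.3 kcal/mol) 51%; this step's class, at -52.5 kcal/mol, is of the first third; for related steps textbooks know this direction, the more downhill the earlier the saddle point, as the Hammond postulate. Within 6 points of the median of this step's class: there lie eight of ten or more of its steps, and so much a next step of the class has to allow for; less far the more downhill that next step is.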